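`[F:4][C:9][F:7].CC(C)(c1ccc(F)cc1)[C:6]#[CH:2]>>CC(C)(c1ccc(F)cc1)[C:6]1=[CH:2][C:9]1([F:4])[F:7]`

`[F:4][C:9][F:7].COc1ccccc1C(C)(C)[C:6]#[CH:2]>>COc1ccccc1C(C)(C)[C:6]1=[CH:2][C:9]1([F:4])[F:7]`

Read from left to right, both reactions drawn here are of one class: each is an addition of a singlet carbene to an alkyne (a cyclopropene forms).

One substituent on the benzene ring separates the two alkynes: the 4-fluorophenyl member has a fluorine atom para to the ring's point of attachment, and the 2-methoxyphenyl member has instead a methoxy group ortho to that point. The rest of the two alkynes is the same. The carbene partner is also the same in both reactions: a single carbon, C9, bearing the two fluorine atoms F4 and F7. Each alkyne is terminal. Its triple bond joins C2, which carries the hydrogen, to C6, which carries a quaternary carbon. That quaternary carbon bears two methyl groups and the aryl ring. In both reactions two bonds form, C9-C2 and C9-C6, and none breaks as drawn. C2-C6, drawn triple in the alkyne, is drawn double in the product. The changed group stands on neither C2 nor C6, nor on an atom next to either of them: it sits on the aryl ring, beyond the quaternary carbon. Each product is a cyclopropene, a ring of three carbon atoms holding one double bond. In that ring, C9 bears F4 and F7, C2 bears the hydrogen, and C6 bears the quaternary carbon with its substituted aryl ring.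

The geometries come from B3LYP-D3(BJ)/def2-SVP for both kinds of energy, the harmonic frequencies from the same level; two barriers that lie 1.0 kcal/mol or less apart count as too close to call; the zero of both barriers is the separated molecules; the level and the medium stay the same throughout: B3LYP-D3(BJ)/def2-SVP, in the gas phase; 298.15 K and 1 atm, ideal gas, are the conditions of the free energies; the free energy, unlike the electronic energy, counts that two separate molecules give up free motion to reach one saddle point.

In electronic energy, the 4-fluorophenyl member has a barrier of 5.7 kcal/mol and the 2-methoxyphenyl member one of 4.0 kcal/mol: the 2-methoxyphenyl member has the lower barrier, by 1.7 kcal/mol.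

In free energy one finds a barrier of 17.6 kcal/mol for the 4-fluorophenyl member and of 16.0 kcal/mol for the 2-methoxyphenyl member: the 2-methoxyphenyl member has the lower barrier, by 1.6 kcal/mol.

Going from electronic energy to free energy, the barrier of the 4-fluorophenyl member moves by +11.9 kcal/mol, that of the 2-methoxyphenyl member by +12.0 kcal/mol: the gap (the 2-methoxyphenyl member's barrier less the 4-fluorophenyl member's) goes from -1.7 kcal/mol to -1.6 kcal/mol and so moves by 0.1 kcal/mol.

Among 79 counted pairs that 36 reactions of the class form, barriers move by 11.8 kcal/mol in the median, gaps by 0.2 kcal/mol, each taken without its sign; in eight of ten pairs the gap moves by 0.5 kcal/mol at most; the order that is called in electronic energy, in 33 pairs, stands in free energy in 30, is turned round in none and is too close to call in 3; this pair is among those counted.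

With a further pair of the class in view, the gap in electronic energy carries over to free energy as it is, within 0.5 kcal/mol in eight cases of ten; a barrier by itself moves by 11.8 kcal/mol in the median, at least twice as far as a gap (0.2 kcal/mol); how true the harmonic treatment is lies outside these numbers.

Here the gap moves by 0.1 kcal/mol, which is within the allowance of 0.5 kcal/mol; the pair's order holds: the 2-methoxyphenyl member has the lower barrier in electronic energy and in free energy.

How often such an estimate holds was counted on some computed cases of the class; for further cases it may hold less often.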